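`C[S@:6]([CH2:1][C:7](Oc1ccccc1)=[CH2:9])=[O:2]>>C[S:6][O:2][CH2:9][C:7](Oc1ccccc1)=[CH2:1]`

`C[S@:6]([CH2:1][C:7](C=O)=[CH2:9])=[O:2]>>C[S:6][O:2][CH2:9][C:7](C=O)=[CH2:1]`

Taken from left to right as drawn, each of the two reactions is a [2,3]-sigmatropic rearrangement of an allylic sulfoxide or selenoxide (the Mislow-Evans type).

Same in both reactions: the reacting frame. On the left-hand side, in the phenoxy member and the formyl member alike, stands a sulfoxide: S6 carries a methyl group, O2 and the methylene carbon C1, and C1 is bonded to C7, which has a double bond to the terminal carbon C9. On the right-hand side stands an open chain: the methyl group on S6, then O2, then C9, then C7, with C1 now the terminal carbon of the double bond. Note for later, the bond changes, the same for both members. New on the right-hand side: C9-O2 forms. Gone from the left-hand side: C1-S6 breaks. C7-C1 rises to a double bond. C9-C7 drops to a single bond, and S6-O2 drops to a single bond. The one group that differs stands on C7: a phenoxy group, bonded through its oxygen, in the phenoxy member; a formyl group, bonded through its carbon, in the formyl member. It is on C7 on both sides of each reaction. That puts it on an atom whose bonds change, and next to C1 and C9, the carbons of the bonds that break and form.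

For both members the reaction energy is taken between the reactant and the product, each at its lowest located minimum, right-hand side less left-hand side; neither the kind of energy nor the medium changes: each number is an electronic reaction energy in the gas phase; which member has the lower, that is the more negative, reaction energy is said only for differences above 1.0 kcal/mol; the four numbers rest on the structures optimised at B3LYP-D3(BJ)/def2-SVP.

Taken at M06-2X/def2-TZVP, the reaction energy is -0.2 kcal/mol in the phenoxy member's case and 1.6 kcal/mol in the formyl member's: a difference of 1.8 kcal/mol, and the phenoxy member lies lower.

The phenoxy member has a reaction energy of 2.3 kcal/mol at ωB97M-V/def2-TZVP, the formyl member one of 3.5 kcal/mol; the two differ by 1.2 kcal/mol, with the phenoxy member the lower.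

On paper, the formyl member's reaction forwards and the phenoxy member's backwards add up to an exchange, whose energy is the formyl member's reaction energy less the phenoxy member's.

The phenoxy member's reaction energy shifts by +2.5 kcal/mol between M06-2X/def2-TZVP and ωB97M-V/def2-TZVP; the formyl member's shifts by +1.9 kcal/mol; the difference between the two changes by 0.6 kcal/mol, from +1.8 kcal/mol to +1.2 kcal/mol.

The count for this class covers 155 pairs built from 130 reactions: one reaction energy shifts by 1.7 kcal/mol and a pair's difference by 0.3 kcal/mol (median sizes); in eight pairs out of ten the difference changes by 0.5 kcal/mol at most; a lower member is named at M06-2X/def2-TZVP in 96 pairs; at ωB97M-V/def2-TZVP that member stays lower in 83, gives way in none, and the call is too close in 13; the pairs counted for the class include this pair.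

In the case of one more pair from this class, the difference at M06-2X/def2-TZVP is kept as the estimate at ωB97M-V/def2-TZVP, with 0.5 kcal/mol either way covering eight cases out of ten; in 83 of the 96 ranked pairs the lower member stays the same; a difference changes by 0.3 kcal/mol in the median, a reaction energy on its own shifts by 1.7 kcal/mol: at least twice as much; agreement between the two settings is counted; the accuracy of either level is a separate matter.

Held against that rule, this pair's difference changes by 0.6 kcal/mol, outside the rule's 0.5 kcal/mol; and the phenoxy member keeps the lower reaction energy from M06-2X/def2-TZVP to ωB97M-V/def2-TZVP.

How often such an estimate holds was counted on some computed cases of the class; for further cases it may hold less often.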